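Notes to self on the methoxy shift `CC[CH:4]([C-:7]=[NH2+:8])[O:2]C>>CC/[CH:4]=[C:7](/[O:2]C)[NH2:8]`. What the forecaster could see: the two drawn structures, the list of changing bonds, the level and the medium. What it could not see: any number from the calculation.

The structures as drawn. The reactant `CC[CH:4]([C-:7]=[NH2+:8])[O:2]C` has the methoxy oxygen O2 on C4, and C4 also bears an ethyl group. Next to C4 sits C7, drawn with a formal negative charge and a double bond to N8, which is drawn with a formal positive charge. The product `CC/[CH:4]=[C:7](\[NH2:8])[O:2]C` is drawn with no formal charges. Between the two pictures C4-O2 breaks and C7-O2 forms. C7-C4 rises to a double bond and C7-N8 drops to a single bond. O2, C4 and C7 are the three reacting atoms, and they make a three-membered ring at the saddle point.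

The forecast. The forecaster reasoned that C7 is a carbene carbon held up by the amino group. It thought that the oxygen lone pair could bridge both carbons, so that an alkoxy group should migrate readily. The forecaster argued that the ethyl group would ease the departure of oxygen from C4. It thought the amino group would make the accepting carbon less electrophilic and the shift somewhat harder. The forecaster assumed that the loss of charge separation would leave the product much lower in energy, and it expected this to pull the barrier down. On geometry, the forecaster pictured O2 partly bonded to both carbons. It expected the breaking bond to be stretched but still present and the forming bond to be the longer of the two. Its committed guess for the position of the transition state was central.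

Now the calculation, geometry before energies. The saddle point shows 1.84 Å for C7-O2 and 1.93 Å for C4-O2 at the transition state. Side by side: C7-O2 at the transition state, 1.84 Å, is shorter than C4-O2, 1.93 Å. A convention for what comes next: by bond order is meant the Wiberg bond order in the IAO basis, by charge the IAO charge, at B3LYP-D3(BJ)/def2-SVP on the data set's geometries. The oxygen is held by a C7-O2 bond order of 0.49 at the transition state and a C4-O2 bond order of 0.45. On how far each has come: C7-O2 has made 45% of its change in bond order, and C4-O2 has made 56% of its change in bond order. As a single figure, on average the two forming and breaking bonds stand at 51% of their change in bond order. The other two changing bonds come out with a C7-N8 bond order of 1.35 and a C7-C4 bond order of 1.35. The charges on the three ring atoms are O2 with a charge of -0.42 e, C7 with a charge of -0.09 e and C4 with a charge of 0.08 e.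

Energies. The convention: barriers are counted from the reactant as the data set optimised it on its own; unless something else is named they are given in electronic energy, in the gas phase, at B3LYP-D3/TZVP. The energies are the RGD1 data set's own, at B3LYP-D3/TZVP; the set assigned the saddle point to this reaction with a trained classifier and reports no path followed from it at a DFT level; bond orders and charges are ours, at B3LYP-D3(BJ)/def2-SVP on the data set's geometries. For the forward step the calculation gives a barrier of 47.2 kcal/mol in electronic energy at B3LYP-D3/TZVP in the gas phase (above the reactant as the data set optimised it on its own). Between the two sides it gives a reaction energy of -34.7 kcal/mol in electronic energy at B3LYP-D3/TZVP in the gas phase (between the molecules of the two sides, each as the data set optimised it on its own). For the way back it gives an 81.9 kcal/mol reverse barrier in electronic energy at B3LYP-D3/TZVP in the gas phase (above the product as the data set optimised it on its own).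

Verdicts, item by item. On the position of the saddle point: the blind forecast that the transition state would be central holds: this is a central transition state. On the breaking bond: the blind forecast of 1.85 Å for C4-O2 at the transition state came out 0.08 Å too short, which counts as a hit. On the forming bond: the forecast of 2.05 Å for C7-O2 came out 0.21 Å too long. On the height: the blind forecast of 21.0 kcal/mol for the barrier in electronic energy at B3LYP-D3/TZVP in the gas phase (above the reactant as the data set optimised it on its own) came out 26.2 kcal/mol too low.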